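`N#Cc1c(-c2cc[c:2]([I:4])cc2)[n+]([O-])c2cc(F)c(F)cc2[n+]1[O-].[Cu:3]<-1(<-[n]2ccccc2-c2[n]1cccc2)[N:1]1C(=O)CCC1`

The bonds that change in this step lie around Cu3, C2 and I4: `N#Cc1c(-c2cc[c:2]([I:4])cc2)[n+]([O-])c2cc(F)c(F)cc2[n+]1[O-].[Cu:3]<-1(<-[n]2ccccc2-c2[n]1cccc2)[N:1]1C(=O)CCC1>>[Cu:3]<-1([c:2]2ccc(-c3[n+](c4cc(c(F)cc4[n+](c3C#N)[O-])F)[O-])cc2)(<-[n]2ccccc2-c2cccc[n]12)([I:4])[N:1]1C(CCC1)=O`. As the drawing has it, Cu3-C2 and Cu3-I4 form while C2-I4 breaks. What happens here is the cleavage of an aryl-halogen bond at a neutral copper complex, an oxidative addition. The ligands on Cu3 at the start include bipyridine and a deprotonated pyrrolidinone. N1 sits in a five-membered ring beside a carbonyl carbon, and C2 belongs to a benzene ring whose para carbon carries a cyano-substituted, difluorinated quinoxaline with both ring nitrogens oxidised. The two drawn molecules form one complex at the start, and the aryl halide is not yet bound to Cu3 at the start, and its approach is part of the climb. OrbMol v2 (a neural network potential) supplied both energies and geometries. All three points were computed with paired spins, as a singlet.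

The forecaster had the structures, the type of step, the method and a remark on the start, and no number. The forecaster took the copper as a low-valent, electron-rich centre, made nucleophilic by the chelating bipyridine and above all by the anionic amidate nitrogen N1, which stayed basic with only its one carbonyl to withdraw charge. The aryl iodide looked activated, its electron-poor heterocycle lowering the carbon-iodine antibonding level and stabilising charge flowing into the ring, yet the forecaster allowed only a moderate gain, the effect having to pass through a twisted biaryl link. The start was pictured as a minimum in which the electron-poor arene stacked against the complex, and that stabilisation, lost on the way to the saddle point, was counted against the barrier, along with the cost to the copper of giving up electrons. The product was judged crowded and uphill, as copper resisted giving up those electrons and the lost stacking went unrepaid, with the new bonds recovering only part of the cost. The forecaster judged the saddle point late and three-centred, with Cu3-C2 almost formed and C2-I4 only partly stretched.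

OrbMol v2 was fitted to ωB97M-V/def2-TZVPD; a small network taught at this level on like steps corrected the electronic energies. At the saddle point C2-I4 comes to 2.40 Å; it is 2.09 Å in the first minimum and 3.01 Å in the second minimum. Energies are gas-phase electronic energy, counted from the starting form. The path from the first minimum crosses a 31.5 kcal/mol barrier. A single conformer and arrangement of the partners was followed, and a lower one is not ruled out. The guess for the barrier, 25.0 kcal/mol, came out 6.5 kcal/mol too low. The second minimum sits 27.3 kcal/mol above the first. The forecast of 9.0 kcal/mol for the end minus the start lay 18.3 kcal/mol too low. The profile also holds an activation barrier of 4.2 kcal/mol for the way back. The geometry around Cu3 comes next. At the transition state Cu3-C2 is 2.05 Å, in the second minimum 1.90 Å. For Cu3-C2 at the saddle the forecast came to 2.02 Å, 0.03 Å too short. On C2-I4 at the transition state the forecaster gave 2.36 Å, which is 0.04 Å too short. Cu3-I4 is 2.53 Å at the saddle point and 2.48 Å in the second minimum, and the angle C2-Cu3-I4 is 62° at the saddle point and 86° in the second minimum. The angle N1-Cu3-C2 runs from 94° at the saddle point to 84° in the second minimum. The remaining steps of the cycle were not computed. One nitrogen of the chelating ligand is held only loosely by copper once this step has ended.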